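A: The bonds to make and break stand in this step: `CC(C)O[C:4]1=[CH:6][CH:9]=[CH:7][C@:1]1(C)[CH:3]=O>>CC(C)O[C@@:4]1([CH:3]=O)[CH:6]=[CH:9][CH:7]=[C:1]1C`. C3-C4 forms and C3-C1 breaks.

B: Where do those atoms sit?

A: C1 and C4 are neighbours in a five-membered ring. On the left, C1 carries the methyl group and the formyl group, whose carbon is C3, and C4 carries the isopropoxy group. On the right, C4 holds both the isopropoxy group and the formyl group, and C1 keeps the methyl group.

B: And the double bonds of the ring?

A: They change places. C4-C6 and C9-C7 drop to single bonds, while C1-C7 and C6-C9 rise to double bonds. The step drawn here, read from left to right, is a [1,5]-sigmatropic shift of an acyl group around a cyclopentadiene ring.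

B: Which structures were optimised, and at what level?

A: The saddle point and the minima on both sides, at B3LYP-D3(BJ)/def2-SVP. Every other level is a single point on those geometries.

B: Two questions are open, then. How high is the barrier, and how far does the number differ from level to level?

A: Unless something else is named, barriers are counted from the reactant at its lowest located minimum and given in electronic energy, in the gas phase, at B3LYP-D3(BJ)/def2-SVP. The calculation gives a barrier of 25.3 kcal/mol at B3LYP-D3(BJ)/def2-SVP in the gas phase, in electronic energy, above the reactant at its lowest located minimum. For the step as a whole it gives a reaction energy of 3.7 kcal/mol at B3LYP-D3(BJ)/def2-SVP in the gas phase, in electronic energy, between the reactant and the product, each at its lowest located minimum.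

B: Now B3LYP/6-31G(d)?

A: Here the step has a barrier of 26.1 kcal/mol at B3LYP/6-31G(d)//B3LYP-D3(BJ)/def2-SVP in the gas phase, in electronic energy, above the reactant at its lowest located minimum. Its overall balance is a reaction energy of 4.0 kcal/mol at B3LYP/6-31G(d)//B3LYP-D3(BJ)/def2-SVP in the gas phase, in electronic energy, between the reactant and the product, each at its lowest located minimum. Set against B3LYP-D3(BJ)/def2-SVP, B3LYP/6-31G(d)//B3LYP-D3(BJ)/def2-SVP moves the barrier, counted from the reactant at its lowest located minimum, by 0.8 kcal/mol: the two values count as about the same; both barriers are in electronic energy in the gas phase.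

B: What about M06-2X/6-31G(d)?

A: That single point yields a barrier of 26.3 kcal/mol at M06-2X/6-31G(d)//B3LYP-D3(BJ)/def2-SVP in the gas phase, in electronic energy, above the reactant at its lowest located minimum. Beside it stands a reaction energy of 3.8 kcal/mol at M06-2X/6-31G(d)//B3LYP-D3(BJ)/def2-SVP in the gas phase, in electronic energy, between the reactant and the product, each at its lowest located minimum. Set against B3LYP-D3(BJ)/def2-SVP, M06-2X/6-31G(d)//B3LYP-D3(BJ)/def2-SVP moves the barrier, counted from the reactant at its lowest located minimum, by 1.0 kcal/mol: the two values count as about the same; both barriers are in electronic energy in the gas phase.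

B: Take PBE0-D3(BJ)/def2-SVP next.

A: The step then has a barrier of 24.5 kcal/mol at PBE0-D3(BJ)/def2-SVP//B3LYP-D3(BJ)/def2-SVP in the gas phase, in electronic energy, above the reactant at its lowest located minimum. Its overall balance is a reaction energy of 4.1 kcal/mol at PBE0-D3(BJ)/def2-SVP//B3LYP-D3(BJ)/def2-SVP in the gas phase, in electronic energy, between the reactant and the product, each at its lowest located minimum. Set against B3LYP-D3(BJ)/def2-SVP, PBE0-D3(BJ)/def2-SVP//B3LYP-D3(BJ)/def2-SVP moves the barrier, counted from the reactant at its lowest located minimum, by 0.8 kcal/mol: the two values count as about the same; both barriers are in electronic energy in the gas phase.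

B: And PBE0-D3(BJ)/def2-TZVP?

A: This single point yields a barrier of 24.4 kcal/mol at PBE0-D3(BJ)/def2-TZVP//B3LYP-D3(BJ)/def2-SVP in the gas phase, in electronic energy, above the reactant at its lowest located minimum. Beside it stands a reaction energy of 4.0 kcal/mol at PBE0-D3(BJ)/def2-TZVP//B3LYP-D3(BJ)/def2-SVP in the gas phase, in electronic energy, between the reactant and the product, each at its lowest located minimum. Set against B3LYP-D3(BJ)/def2-SVP, PBE0-D3(BJ)/def2-TZVP//B3LYP-D3(BJ)/def2-SVP moves the barrier, counted from the reactant at its lowest located minimum, by 0.9 kcal/mol: the two values count as about the same; both barriers are in electronic energy in the gas phase.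

B: That leaves ωB97M-V/def2-TZVP.

A: There the step has a barrier of 27.7 kcal/mol at ωB97M-V/def2-TZVP//B3LYP-D3(BJ)/def2-SVP in the gas phase, in electronic energy, above the reactant at its lowest located minimum. Its overall balance is a reaction energy of 3.9 kcal/mol at ωB97M-V/def2-TZVP//B3LYP-D3(BJ)/def2-SVP in the gas phase, in electronic energy, between the reactant and the product, each at its lowest located minimum. Set against B3LYP-D3(BJ)/def2-SVP, ωB97M-V/def2-TZVP//B3LYP-D3(BJ)/def2-SVP raises the barrier, counted from the reactant at its lowest located minimum, by 2.4 kcal/mol; both barriers are in electronic energy in the gas phase.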